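What changes in this rearrangement, and how far apart do its two barriers lie?

Start with which groups sit on and next to the reacting atoms in the drawing: `[H]/N=[C:6](\C)[CH:5](C)[C:9](N)=[CH2:7]>>[H]/N=[C:6](\C)[CH2:7]/[C:9](N)=[CH:5]/C`. A carbon-carbon bond forms, a carbon-carbon bond breaks, a carbon-carbon single bond becomes a double bond and a carbon-carbon double bond becomes a single bond: this pattern the step shares with the other members of its class, steps that start from one molecule, all from two public data sets, all recomputed at one level. The sorting looks at the changing bonds and at which of them share an atom, at nothing beyond in the molecule; the members hold up to 10 non-hydrogen atoms.

The reactant is one open-chain molecule, and C6 is its imine carbon. C6 bears a doubly bonded nitrogen, which carries one hydrogen, and a methyl group, and its remaining bond runs to C5. C5 is a saturated carbon with one hydrogen and a methyl group, and it links C6 to C9. C9 carries an amino group and shares a double bond with C7, a methylene end with two hydrogens.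

In the step, C5-C6 breaks and C6-C7 forms. C5-C9 rises to a double bond, and C9-C7 drops to a single bond. At the saddle point the reacting atoms C5, C6, C7 and C9 make up a ring of four atoms. In the product the imine carbon C6 is bonded to C7, which is now a methylene carbon between C6 and C9. The new double bond joins C9, with its amino group, to C5, which bears one hydrogen and a methyl group.

The two barriers told here count from the minimum at the reactant end of the path; in this class one molecule passes through the saddle point; all at B3LYP-D3(BJ)/def2-SVP, geometries and harmonic frequencies too, as an ideal gas at 298.15 K and 1 atm. To the electronic barrier are added the changes in zero-point energy and thermal enthalpy and the entropy term, which is minus the temperature times the change in entropy. In free energy the barrier of this step reads 73.7 kcal/mol, in electronic energy 75.2 kcal/mol: they differ by the correction, -1.5 kcal/mol. Among 812 steps of this class the correction runs from -3.8 kcal/mol to -0.1 kcal/mol in four cases of five, with -2.1 kcal/mol as its median; the step told here lies inside that range. The rule to carry over: electronic barrier less 2.1 kcal/mol gives the barrier in free energy, within 2.0 kcal/mol for at least four in five counted steps. What the median correction gives here, 73.1 kcal/mol, misses the computed 73.7 kcal/mol by 0.6 kcal/mol: inside the margin.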